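`C[C:2](=[O:5])[CH:4]=[C:3]=[O:6].FC(F)(F)[C:7]#[CH:8]>>C[c:2]1[o:5][cH:8][c:7](C(F)(F)F)[c:3](=[O:6])[cH:4]1`

`C[C:2](=[O:5])[CH:4]=[C:3]=[O:6].CC[C:7]#[CH:8]>>CC[c:7]1[c:3](=[O:6])[cH:4][c:2](C)[o:5][cH:8]1`

Read from left to right, both reactions drawn here are of one class: each is a [4+2] cycloaddition of an alpha-oxoketene with an alkyne to a 4H-pyran-4-one.

Both the trifluoromethyl member and the ethyl member start from the same alpha-oxoketene: C2 carries a methyl group and the ketone oxygen O5, and is bonded through C4, which bears one hydrogen, to the ketene carbon C3, with O6 as the ketene oxygen. The partner in each member is a terminal alkyne, with C8 as the carbon bearing hydrogen and C7 as the substituted carbon. Two bonds form in each reaction: O5-C8 and C3-C7. None breaks as drawn. O5-C2 drops to a single bond, C4-C3 drops to a single bond, C2-C4 rises to a double bond, and C8-C7 goes from triple to double. The one group that is changed sits on C7, an atom that gains a bond: a trifluoromethyl group in the trifluoromethyl member and an ethyl group in the ethyl member. Each product holds a six-membered ring of five carbon atoms and one oxygen atom. In it, O5 links C2, which keeps the methyl group, to C8, and C3 carries O6 as the ring ketone, flanked by C4 and by C7 with its group.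

Electronic energy and the gas phase hold for every barrier here; the geometries come from B3LYP-D3(BJ)/def2-SVP for both levels; two barriers that lie 1.0 kcal/mol or less apart count as too close to call; the zero of both barriers is the separated molecules. At B3LYP-D3(BJ)/def2-SVP, the trifluoromethyl member has a barrier of 13.8 kcal/mol and the ethyl member one of 15.5 kcal/mol: the two lie 1.7 kcal/mol apart, and the trifluoromethyl member has the lower barrier. At B3LYP-D3(BJ)/def2-TZVP the barrier is 18.0 kcal/mol for the trifluoromethyl member and 19.6 kcal/mol for the ethyl member; the gap is 1.6 kcal/mol, and the lower barrier is the trifluoromethyl member's. The trifluoromethyl member's barrier moves by +4.2 kcal/mol from B3LYP-D3(BJ)/def2-SVP to B3LYP-D3(BJ)/def2-TZVP, the ethyl member's by +4.1 kcal/mol: the gap (the ethyl member's barrier less the trifluoromethyl member's) goes from +1.7 kcal/mol to +1.6 kcal/mol and so moves by 0.1 kcal/mol. Taking the counted pairs of the class together, 299 pairs of 216 reactions, the median size of a barrier's move is 3.6 kcal/mol, that of a gap's move 0.3 kcal/mol; 0.6 kcal/mol or less holds for eight of ten gaps; the order that is called at B3LYP-D3(BJ)/def2-SVP, in 196 pairs, stands at B3LYP-D3(BJ)/def2-TZVP in 179, is turned round in none and is too close to call in 17; this pair is among those counted. With a further pair of the class in view, what the gap is at B3LYP-D3(BJ)/def2-SVP serves as the estimate at B3LYP-D3(BJ)/def2-TZVP, and 0.6 kcal/mol is what eight of ten keep within; the barriers themselves move at least twice as far: 3.6 kcal/mol in the median against 0.3 kcal/mol; what is counted is how the change of level carries through a pair, not the error of either level. Here the gap moves by 0.1 kcal/mol and so lies within the 0.6 kcal/mol that eight of ten keep; the trifluoromethyl member has the lower barrier at B3LYP-D3(BJ)/def2-SVP and at B3LYP-D3(BJ)/def2-TZVP alike: the order holds.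

How often such an estimate holds was counted on some computed cases of the class; for further cases it may hold less often.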